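In the step `CO[C:3](=[S:6])[O:5][c:4]1ccc(-c2cccc(Cl)c2)cc1>>CO[C:3]([S:6][c:4]1ccc(-c2cccc(Cl)c2)cc1)=[O:5]`, what has to change between the labelled atoms, and what barrier does the calculation assign to that change?

C4-S6 has to be made and C4-O5 has to be broken. The step drawn here, read from left to right, is a 1,3 shift of an aryl group from oxygen to sulfur in O-aryl thiono compounds. The reactant is built around one central carbon, C3, which carries three groups: a methoxy group on a single bond, the sulfur S6 on a double bond, and the oxygen O5 on a second single bond. O5 is the bridge to the aryl group, and its other bond goes to C4, a carbon of a six-membered benzene ring. C4 bears no hydrogen: its neighbours are O5 and two ring carbons. S6 has C3 as its sole neighbour. Across the ring from C4, in the para position, stands a second benzene ring, joined by a single carbon-carbon bond, and this outer ring has a chlorine atom meta to that link. O5 and S6 both stand on C3, which places them one atom apart. In the product, C4 bears S6 in place of O5, and S6 links the ring to C3 through two single bonds. C3-S6 drops to a single bond, and O5-C3 rises to a double bond. O5 is now a carbonyl oxygen.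

Both barriers are electronic energies in the gas phase, counted from the reactant at its lowest located minimum, on geometries from B3LYP-D3(BJ)/def2-SVP. This step's barrier is 43.5 kcal/mol at B3LYP-D3(BJ)/def2-SVP and 45.1 kcal/mol at ωB97M-V/def2-TZVP: it moves by +1.6 kcal/mol. The median move among 253 steps of its class computed alike is +1.6 kcal/mol; between +1.0 kcal/mol and +2.2 kcal/mol fall eight of ten moves: this step lies inside that span. Take what B3LYP-D3(BJ)/def2-SVP gives for the barrier of a next step computed alike, add the class's median, and the result estimates the ωB97M-V/def2-TZVP barrier within an allowance of 0.6 kcal/mol: among the steps counted the allowance covered eight of ten or more. Left as it stands, this step's 43.5 kcal/mol at B3LYP-D3(BJ)/def2-SVP lies 1.6 kcal/mol from its barrier at ωB97M-V/def2-TZVP; adding the median gives 45.1 kcal/mol and leaves 0.0 kcal/mol: within the allowance. This step is one of the 253 steps counted.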